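`N#Cc1ccc(-c2ccccc2[C:1]2=[CH:9][C:7](=[O:10])[C:8](=[O:4])[O:6]2)cc1>>N#Cc1ccc(-c2ccccc2[C:1]([CH:9]=[C:7]=[O:10])=[O:6])cc1.[C-:8]#[O+:4]`

`c1ccc([C:1]2=[CH:9][C:7](=[O:10])[C:8](=[O:4])[O:6]2)c(C2OCCO2)c1>>c1ccc([C:1]([CH:9]=[C:7]=[O:10])=[O:6])c(C2OCCO2)c1.[C-:8]#[O+:4]`

The two reactions drawn here belong to one class: read from left to right, each is a loss of carbon monoxide from a furan-2,3-dione to an alpha-oxoketene.

The same seven atoms react in the 4-cyanophenyl member and in the 1,3-dioxolan-2-yl member: the five atoms of the ring, C1, C9, C7, C8 and O6, and the two carbonyl oxygens, O10 on C7 and O4 on C8. In this ring O6 links C1 to C8, C9-C1 is the carbon-carbon double bond, and C9 carries one hydrogen. Two bonds break, O6-C8 and C8-C7, and no bond forms between atoms that were apart. C8 departs with O4 as carbon monoxide, in which C8-O4 is a triple bond. In the open chain that remains, O6-C1 rises to a double bond, C9-C1 drops to a single bond and C7-C9 rises to a double bond. The organic product is a ketone at C1, with O6 as its oxygen, joined through C9 to a ketene end at C7 and O10.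

In both members C1 bears a benzene ring, and the neighbouring carbon of that ring carries the one group that is changed. In the 4-cyanophenyl member this group is a second benzene ring with a cyano group opposite its link. In the 1,3-dioxolan-2-yl member it is a saturated five-membered ring of two oxygens, two methylene carbons and the carbon between the oxygens, through which it is attached. The ring carbon bearing the group lies two bonds from C1, so the group stands neither on a reacting atom nor next to one.

For either member a barrier is the height above the reactant at its lowest located minimum; no structure is optimised anew for either level: the geometries are those of B3LYP-D3(BJ)/def2-SVP; the barriers are given in electronic energy, in the gas phase; gaps of 1.0 kcal/mol or less are left uncalled.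

At M06-2X/def2-TZVP the barrier is 28.0 kcal/mol for the 4-cyanophenyl member and 30.6 kcal/mol for the 1,3-dioxolan-2-yl member: the 4-cyanophenyl member has the lower barrier, by 2.6 kcal/mol.

For the 4-cyanophenyl member the barrier at ωB97M-V/def2-TZVP is 27.1 kcal/mol, for the 1,3-dioxolan-2-yl member it is 29.1 kcal/mol: the 4-cyanophenyl member has the lower barrier, by 2.0 kcal/mol.

Going from M06-2X/def2-TZVP to ωB97M-V/def2-TZVP, the barrier of the 4-cyanophenyl member moves by -0.9 kcal/mol, that of the 1,3-dioxolan-2-yl member by -1.5 kcal/mol; the gap between the two, counted as the 1,3-dioxolan-2-yl member's barrier less the 4-cyanophenyl member's, changes from +2.6 kcal/mol to +2.0 kcal/mol, by 0.6 kcal/mol.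

Across 345 counted pairs of 238 reactions in this class, the same change of level moves a barrier by 1.2 kcal/mol in the median and a pair's gap by 0.2 kcal/mol, sizes without sign; eight of ten gaps move by 0.6 kcal/mol or less; of the 196 pairs whose gap is called at M06-2X/def2-TZVP, the order at ωB97M-V/def2-TZVP is the same in 186, the reverse in none and too close to call in 10; the count takes in this pair too.

For a further pair of this class, carry the gap over from M06-2X/def2-TZVP to ωB97M-V/def2-TZVP unchanged and allow 0.6 kcal/mol, which covers eight cases of ten; a barrier by itself moves by 1.2 kcal/mol in the median, at least twice as far as a gap (0.2 kcal/mol); the 0.6 kcal/mol comes from the spread of the gaps' moves and says nothing of the error of either level.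

This pair's own move of the gap, 0.6 kcal/mol, lies within the 0.6 kcal/mol that covers eight cases of ten; the 4-cyanophenyl member has the lower barrier at M06-2X/def2-TZVP and at ωB97M-V/def2-TZVP alike: the order holds.

How often such an estimate holds was counted on some computed cases of the class; for further cases it may hold less often.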